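What exactly is "the barrier" of this step, when one saddle point carries several numbers?

Let us start with the molecule. In `CN(C)C(=O)[CH2:2][CH2:8][N+:1](C)(C)[O-:9]`, C2 carries H2 and the dimethylamide group, and its neighbour C8 is a methylene group joined to N1. N1 bears two methyl groups and O9, with a formal positive charge on N1 and a formal negative charge on O9. In this step H2-O9 forms, H2-C2 breaks, C8-N1 breaks, and C2-C8 rises to a double bond. The products are `C=CC(=O)N(C)C` and `CN(C)O`.

One saddle point lies between these two ends. How high is it? How far does its figure move from one kind of energy to the next? And where does the count start?

We need a convention before any energy. Barriers are counted from the reactant at its lowest located minimum; unless something else is named they are given in electronic energy, in the gas phase, at ωB97M-V/def2-TZVP//B3LYP-D3(BJ)/def2-SVP. The saddle point stands at a barrier of 16.5 kcal/mol in electronic energy above the reactant at its lowest located minimum at ωB97M-V/def2-TZVP//B3LYP-D3(BJ)/def2-SVP in the gas phase.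

Now we go through the other kinds of energy in turn. Zero-point energy comes next, with a barrier of 13.3 kcal/mol in electronic energy with zero-point energy above the reactant at its lowest located minimum at ωB97M-V/def2-TZVP//B3LYP-D3(BJ)/def2-SVP in the gas phase. Enthalpy brings us to a barrier of 13.1 kcal/mol in enthalpy above the reactant at its lowest located minimum at ωB97M-V/def2-TZVP//B3LYP-D3(BJ)/def2-SVP in the gas phase. For the free energy, the calculation has a barrier of 13.9 kcal/mol in free energy (harmonic, 1 atm) above the reactant at its lowest located minimum at ωB97M-V/def2-TZVP//B3LYP-D3(BJ)/def2-SVP in the gas phase. Changing the treatment of the low modes gives a barrier of 13.6 kcal/mol in free energy (low modes after Grimme, 1 atm) above the reactant at its lowest located minimum at ωB97M-V/def2-TZVP//B3LYP-D3(BJ)/def2-SVP in the gas phase.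

One more choice belongs to any free energy. The standard state is its reference condition: the pressure of a gas, or the concentration of a dissolved species, at which each species is taken to stand. With the other standard state, the harmonic treatment gives a barrier of 13.9 kcal/mol in free energy (harmonic, 1 M) above the reactant at its lowest located minimum at ωB97M-V/def2-TZVP//B3LYP-D3(BJ)/def2-SVP in the gas phase. The treatment of the low modes then gives a barrier of 13.6 kcal/mol in free energy (low modes after Grimme, 1 M) above the reactant at its lowest located minimum at ωB97M-V/def2-TZVP//B3LYP-D3(BJ)/def2-SVP in the gas phase.

That leaves the zero of the count. So far every figure has started from the reactant at its lowest located minimum. The minimum at the reactant end of the path is a starting point of its own, and counting from there gives a barrier of 16.5 kcal/mol in electronic energy above the minimum at the reactant end of the path at ωB97M-V/def2-TZVP//B3LYP-D3(BJ)/def2-SVP in the gas phase.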